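Here is the step: `CC(C)c1ccc(-n2c(=O)oc3cc[c:4]([I:3])cc3c2=S)cc1.[Cu:1]<-1(<-[n]2c(cccc2)-c2cccc[n]12)[N:2]1C(=O)CCC1>>[Cu:1]<-1([I:3])([N:2]2C(=O)CCC2)([c:4]2cc3c(cc2)oc(=O)n(-c2ccc(C(C)C)cc2)c3=S)<-[n]2ccccc2-c2[n]1cccc2`

Start at the isopropyl end. That group sits on a benzene ring, and the carbon across that ring bonds to a ring nitrogen. This nitrogen lies between a carbonyl carbon and a thiocarbonyl carbon, in a ring that also holds an oxygen and shares an edge with a further benzene ring. Across that benzene ring from the oxygen-bearing carbon sits C4, which carries I3. Beyond I3 comes the metal, Cu1. The ligands of Cu1 at the start include bipyridine and a deprotonated pyrrolidinone. The two drawn molecules make up one complex at the start, and the aryl halide is not yet bound to Cu1 at the start, and its approach is part of the climb. The step is the cleavage of an aryl-halogen bond at a neutral copper complex, an oxidative addition. In the drawing Cu1-C4 and Cu1-I3 form while C4-I3 breaks. The neural network potential OrbMol v2 produced energies and structures. All three points were computed with paired spins, as a singlet.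

The forecaster had the structures, the type of step, the method and a remark on the start, but no number. The forecaster took the amidate nitrogen N2 as a strong donor that pushed up the filled copper d levels and made attack on the carbon-iodine antibonding orbital possible, yet judged that copper gave up d electrons reluctantly and that reaching a high-valent centre would cost dearly. The ring oxygen para to C4 was read as a faint donor and the thiocarbonyl and carbamate unit as a net withdrawer, which left an arene moderately poor in electrons and trimmed the barrier a little against a plain aryl iodide. The loose encounter pair, held by dispersion and dipole attraction, was thought to sink the reference energy, with the barrier then counted from a stabilised minimum. The saddle was pictured as a triangle of Cu1, C4 and I3, with the planar copper bending as C4 and I3 came in together. The product, strained and high-valent, kept a strong Cu1-C4 bond but had lost the carbon-iodine bond and had nothing around it to stabilise its polarity, and it was placed uphill, though clearly under the barrier. At the saddle, Cu1-C4 was taken as almost formed, the aryl carbon settling in early, with C4-I3 stretched well past its normal length.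

Now the calculation. In the first minimum C4-I3 is 2.09 Å, at the transition state 2.49 Å, in the second minimum 3.25 Å. The guess for C4-I3 in the transition structure, 2.38 Å, was 0.11 Å too short. Cu1-C4 goes from 2.01 Å at the transition state to 1.90 Å in the second minimum. On Cu1-C4 at the saddle point the forecaster said 2.00 Å, which is 0.01 Å too short. Cu1-I3 moves from 2.50 Å at the saddle point to 2.54 Å in the second minimum. At the transition state the angle C4-Cu1-I3 is 66°, in the second minimum 93°. The angle N2-Cu1-C4 goes from 96° at the saddle point to 83° in the second minimum. OrbMol v2 approximates ωB97M-V/def2-TZVPD; a small network trained at this level on similar steps corrected the electronic energies. At the saddle point Cu1-N2 is 1.98 Å, in the second minimum 1.90 Å. Numbers mean gas-phase electronic energy, counted from the starting minimum. The path passes a saddle point 30.0 kcal/mol above the start. The start is one located arrangement of the partners, in one conformer, which need not be the lowest. For the barrier the guess came to 27.0 kcal/mol, 3.0 kcal/mol too low. The step ends 25.9 kcal/mol above its start. That leaves 4.1 kcal/mol for the reverse step. The guess of 8.0 kcal/mol for the end minus the start ended up 17.9 kcal/mol too low.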